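What could the forecaster see, and what was hidden from it? It had the two drawn structures, the list of bonds that change, the method and the medium. It had no energy, no length and no bond order from the calculation.

The structures say this much. The reactant `O=C[C@@H]1N[CH2:7][C@@H:5]1[OH:6]` is a four-membered ring of one nitrogen and three carbons, with a hydroxyl group on C5 and an aldehyde group on the ring carbon next to it. The product `O=CC(N[CH3:7])[CH:5]=[O:6]` is an open chain. On the way, O6-H6 breaks, C7-H6 forms and the ring bond C5-C7 breaks, while O6-C5 rises to a double bond. The atoms O6, H6, C7 and C5 make up a ring of four at the saddle point.

How high would the climb be? The forecaster reasoned that a hydrogen bridging two atoms so near to each other in a four-membered arrangement should be costly. It thought that opening the small ring would give back part of this cost, and it expected the nitrogen on C7 and the oxygen on C5 to assist the cleavage of the carbon-carbon bond. The forecaster judged that the spectator aldehyde would matter little to the barrier.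

What lengths would the saddle point have? The forecaster reasoned that the ring bond should be stretched enough to let the hydrogen reach its new carbon. It expected the new bond to hydrogen to be partly made. The forecaster concluded that making and breaking would both stand about midway, so that the transition state should be central.

Now the geometry. Where do the bonds start from? The calculation gives C5-C7 at 1.54 Å at the reactant end of the path and O6-H6 at 0.97 Å. At the saddle point it gives lengths of 1.48 Å for C7-H6 and 1.34 Å for O6-H6 and 1.90 Å for C5-C7 at the transition state. The new bond to hydrogen ends as C7-H6 at 1.11 Å at the product end of the path.

Lengths alone do not say how far each bond has changed, and for that a measure has to be fixed: by bond order is meant the Wiberg bond order in the IAO basis, by charge the IAO charge, at B3LYP-D3(BJ)/def2-SVP. On this measure, O6-H6 has made 72% of its change in bond order at the transition state, and C5-C7 has made 50% of its change in bond order. For the forming bond, C7-H6 has made 23% of its change in bond order. Against the guess that making and breaking would both stand about midway, this measure puts C7-H6 short of midway and O6-H6 past it. Over all of them, the three forming and breaking bonds have made 48% of their change in bond order on average.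

Which atoms move as the system crosses the top? The calculation gives a single imaginary frequency of 2070i cm-1. Within that mode, of the stretching of the three forming and breaking bonds in the imaginary mode, C7-H6 makes up 56%, and of the stretching of the three forming and breaking bonds in the imaginary mode, O6-H6 makes up 43%.

Where does the charge sit on the carbon that takes up the hydrogen? The calculation gives C7 with a charge of -0.15 e at the reactant end of the path and then C7 with a charge of -0.27 e at the transition state.

Only now does the question of energy come up, and a convention is needed for it: what follows is electronic energy at M06-2X/def2-TZVP on geometries from B3LYP-D3(BJ)/def2-SVP in the gas phase wherever nothing else is named, with each barrier counted from the minimum at the reactant end of the path. The calculation gives a 79.9 kcal/mol barrier in electronic energy above the minimum at the reactant end of the path at M06-2X/def2-TZVP//B3LYP-D3(BJ)/def2-SVP in the gas phase. Across the whole step it gives a reaction energy of -8.0 kcal/mol in electronic energy between the minima at the two ends of the path at M06-2X/def2-TZVP//B3LYP-D3(BJ)/def2-SVP in the gas phase.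

The items can then be taken one by one. On the forming bond: the blind forecast of 1.45 Å for C7-H6 at the transition state came out 0.03 Å too short, which counts as a hit. On the ring bond: the forecast of 2.05 Å for C5-C7 came out 0.15 Å too long, which counts as a hit. On the place of the saddle point along the path: the blind forecast that the transition state would be central holds: this is a central transition state. On the barrier: the blind forecast of 58.0 kcal/mol for the barrier in electronic energy above the minimum at the reactant end of the path at M06-2X/def2-TZVP//B3LYP-D3(BJ)/def2-SVP in the gas phase came out 21.9 kcal/mol too low.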